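`Cl[C:7]([CH:5]=[CH2:3])=[CH2:2].c1cc(C[CH:1]=[O:8])ccn1`

Let us begin with what stays the same. In both reactions the diene is `[CH2:3]=[CH:5][C:7](=[CH2:2])Cl`, with its chlorine on C7 and its two ends at C2 and C3, and it meets the carbonyl C1-O8 of an aldehyde. We draw the 4-pyridyl case in full: `Cl[C:7]([CH:5]=[CH2:3])=[CH2:2].c1cc(C[CH:1]=[O:8])ccn1>>Cl[C:7]1=[CH:5][CH2:3][O:8][C@@H:1](Cc2ccncc2)[CH2:2]1`. Reading across the arrow, C2-C1 forms and C3-O8 forms, and a six-membered ring closes around an oxygen. C1-O8 drops to a single bond. C2-C7 drops to a single bond, C5-C3 drops to a single bond, and C7-C5 rises to a double bond. Every one of those atoms is common to the two reactions.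

Now the one change. C1 carries a methylene in both aldehydes, and on that methylene stands either the 4-pyridyl group, in `[O:8]=[CH:1]Cc1ccncc1`, or the dimethylcarbamoyl group, in `CN(C)C(=O)C[CH:1]=[O:8]`. The methylene gains no bond, and neither group does. The change sits one carbon away from C1, a reacting atom. Does a group out there reach the barrier at all? Does it touch the two new bonds alike? Does it move the place where the step ends?

Before we write down any energy, we fix the convention: Unless the sentence names something else, read every energy as electronic energy at ωB97M-V/def2-TZVP on geometries from B3LYP-D3(BJ)/def2-SVP in the gas phase and every barrier as measured from the separated molecules. Turning to the barrier, from the dimethylcarbamoyl member to the 4-pyridyl member the barrier in electronic energy above the separated molecules at ωB97M-V/def2-TZVP//B3LYP-D3(BJ)/def2-SVP in the gas phase goes up by 1.4 kcal/mol, from 21.4 kcal/mol to 22.8 kcal/mol.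

Now we put the two transition states side by side. For this comparison, bond orders are Wiberg bond orders in the IAO basis, at B3LYP-D3(BJ)/def2-SVP. C1 stands next to the methylene that carries the group. Our questions start at C2-C1 and then move to C3-O8: how far has each bond come in each member, and how evenly do they change? The two members are about the same in the mean share of their change in bond order that the two forming bonds have made, the share of its change in bond order that C2-C1 has made, the share of its change in bond order that C3-O8 has made and the synchronicity, all at the transition state. As for the place on the path, the transition state is central in both members.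

Where does the step end? The reaction energy in electronic energy between the separate, relaxed molecules of the two sides at ωB97M-V/def2-TZVP//B3LYP-D3(BJ)/def2-SVP in the gas phase for the dimethylcarbamoyl member, -30.0 kcal/mol, and that for the 4-pyridyl member, -30.2 kcal/mol, are about the same.

We close on the pair of barriers from the geometry calculation itself: the barrier in electronic energy above the separated molecules at B3LYP-D3(BJ)/def2-SVP in the gas phase for the dimethylcarbamoyl member, 15.6 kcal/mol, and that for the 4-pyridyl member, 16.3 kcal/mol, are about the same.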